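The 4-(trifluoromethyl)phenyl member is drawn as `C[C:2](=[O:1])/[CH:6]=[C:3](/c1ccc(C(F)(F)F)cc1)[CH3:4]>>C/[C:2]([OH:1])=[CH:6]/[C:3](c1ccc(C(F)(F)F)cc1)=[CH2:4]`, and the ethyl member as `CC/[C:3]([CH3:4])=[CH:6]/[C:2](C)=[O:1]>>CC[C:3](=[CH2:4])/[CH:6]=[C:2](/C)[OH:1]`.

As drawn, from left to right, either reaction is a [1,5] sigmatropic shift of hydrogen from a methyl group, cis to the carbonyl group, to the oxygen of an enone or enal, giving a dienol.

Both reactions share one core: an enone in which the carbonyl carbon C2 carries O1 and a methyl group and is joined to C6, while C6 is double-bonded to C3. In both starting molecules C3 also carries a methyl group, C4, and one of its hydrogens, H4, is the hydrogen that shifts. One bond forms, H4-O1, and one breaks, H4-C4. Along the chain from C4 to O1 the double bonds change places: C4-C3 rises to a double bond, C3-C6 drops to a single bond, C6-C2 rises to a double bond, and C2-O1 drops to a single bond.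

The one group that is changed sits on C3. In the 4-(trifluoromethyl)phenyl member it is a benzene ring joined directly to C3, with a trifluoromethyl group on the ring carbon opposite that link. In the ethyl member it is a two-carbon chain joined to C3 through its methylene carbon. C3 forms no new bond to any atom, and the group stays attached to it throughout. C3 is directly bonded to C4, the carbon that gives up H4. From C3 the chain runs through C6 and C2 to O1, the atom that receives H4. Each product is a dienol with a hydroxyl group on C2 and a methylene end at C4, and it still carries its member's group on C3.

Gaps of 1.0 kcal/mol or less are left uncalled; each structure is optimised at B3LYP-D3(BJ)/def2-SVP, and the harmonic frequencies are computed on it at the same level; all barriers here come from one level, B3LYP-D3(BJ)/def2-SVP, in the gas phase; the two barriers have the same kind of zero: the reactant at its lowest located minimum; to get the zero-point-corrected energy, the harmonic vibrations' zero-point energy is added to the electronic energy.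

For the 4-(trifluoromethyl)phenyl member the barrier in electronic energy is 26.3 kcal/mol, for the ethyl member it is 27.7 kcal/mol; between the two lies a gap of 1.4 kcal/mol, the 4-(trifluoromethyl)phenyl member being the lower.

The barriers in the zero-point-corrected energy are 23.7 kcal/mol for the 4-(trifluoromethyl)phenyl member and 25.1 kcal/mol for the ethyl member; the 4-(trifluoromethyl)phenyl member's is the lower by 1.4 kcal/mol.

The barriers move by -2.6 kcal/mol for the 4-(trifluoromethyl)phenyl member and by -2.6 kcal/mol for the ethyl member between electronic energy and the zero-point-corrected energy; the gap, the ethyl member's barrier less the 4-(trifluoromethyl)phenyl member's, stays at +1.4 kcal/mol: unchanged to the tenth.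

Over 75 counted pairs, made of 67 reactions of this class, 2.6 kcal/mol is the median size of a barrier's move and 0.1 kcal/mol that of a gap's; eight of ten gaps move by 0.1 kcal/mol or less; where the gap is called in electronic energy, in 28 pairs, the order holds in the zero-point-corrected energy in 27, turns in none and is too close to call in 1; this pair is one of those counted.

If a further pair of this class is in question, the gap in electronic energy carries over to the zero-point-corrected energy as it is, within 0.1 kcal/mol in eight cases of ten; the barriers themselves move at least twice as far: 2.6 kcal/mol in the median against 0.1 kcal/mol; what is counted is what the change of the kind of energy does to a pair's gap, not the error of the harmonic treatment.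

Here the gap moves by 0.0 kcal/mol, which is within the allowance of 0.1 kcal/mol; the pair's order holds: the 4-(trifluoromethyl)phenyl member has the lower barrier in electronic energy and in the zero-point-corrected energy.

How often such an estimate holds was counted on some computed cases of the class; for further cases it may hold less often.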